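Which bonds change in the step `COC(=O)C[C:1](=[O:6])[SiH:7](C)C>>COC(=O)C[C:1][O:6][SiH:7](C)C`, and how far does its computed barrier shift? C1 is a carbonyl carbon, double-bonded to O6, and it bears two groups: a methylene group and the silicon atom Si7. Si7 carries one hydrogen and two methyl groups. The methylene group joins C1 to a methyl ester, whose own carbonyl carbon stands one atom away from C1. The step drawn here, read from left to right, is a 1,2-shift of silicon from carbon to oxygen in an acylsilane. Si7-C1 breaks and Si7-O6 forms in the same step: Si7 passes from C1 to O6. C1-O6 drops to a single bond. Neither structure carries a formal charge. In the product `COC(=O)C[C:1][O:6][SiH:7](C)C`, O6 stands between C1 and Si7. C1 there is a carbene carbon: its two neighbours are the methylene carbon and O6, and it bears no hydrogen. The zero of every barrier is the reactant at its lowest located minimum; barriers are told in electronic energy, at B3LYP-D3(BJ)/def2-SVP; no structure was relaxed in a solvent model: each such model acts on the gas-phase geometries as they are. For this step a barrier of 38.8 kcal/mol in the gas phase stands beside one of 38.9 kcal/mol in a conductor-like polarizable continuum model of acetonitrile; the shift with the change of medium is +0.1 kcal/mol. Taking the 105 counted steps of the class together, the median of the shifts is +1.0 kcal/mol, and +0.2 kcal/mol to +1.7 kcal/mol is the span of eight in ten; this step is one of the counted; it lies below that span. Where a further step of this class comes in, add 1.0 kcal/mol to the value in the gas phase, and the result estimates that step's barrier in the conductor-like model of acetonitrile, the margin being 0.8 kcal/mol, the span's greatest distance from the median; the margin tells how well the one medium's barrier can stand in for the other's, nothing on the continuum model's accuracy; with 0.8 kcal/mol of margin on 1.0 kcal/mol, eight cases of ten share the sign of the shift, while its size runs from +0.2 kcal/mol to +1.7 kcal/mol. Carried out on this step, the rule gives 38.8 kcal/mol plus 1.0 kcal/mol, that is 39.8 kcal/mol, while the conductor-like model of acetonitrile gives 38.9 kcal/mol, a distance of 0.9 kcal/mol, outside the margin; the barrier in the gas phase, left as it is, lies 0.1 kcal/mol from the value computed in the conductor-like model of acetonitrile: nearer than the rule's estimate. B3LYP-D3(BJ)/def2-SVP puts this step's gas-phase barrier too high: on the same geometries ωB97M-V/def2-TZVP gives 31.5 kcal/mol.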